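The structures as drawn in `CC(=O)[N-:1]/[N+:2](C)=[N:7]/C.C/[CH:6]=[CH:9]/OC(F)(F)F>>CC(=O)[N:1]1[N:2](C)[N:7](C)[C@@H:9](OC(F)(F)F)[C@@H:6]1C` put the acetyl group and a formal negative charge on N1, a methyl group and a formal positive charge on the middle nitrogen N2, and a methyl group on N7. On the alkene, C6 bears a methyl group and C9 the trifluoromethoxy group. N7-C9 and N1-C6 are the two bonds that form. The product `CC(=O)N1[C@@H](C)[C@H](OC(F)(F)F)N(C)N1C` holds a five-membered ring of three nitrogen atoms and two carbon atoms. The step drawn here, read from left to right, is a 1,3-dipolar cycloaddition of an azimine to an alkene.

The forecaster reasoned that the weak nitrogen-nitrogen pi system should make this dipole reactive. It thought the acetyl group should temper the nucleophilicity of N1. The forecaster argued that the trifluoromethoxy group should polarise the alkene slightly, and that this polarity should suit the pairing of N7 with C9. The forecaster reasoned that trading two pi bonds for two nitrogen-carbon sigma bonds should favour the product, and that relief of the dipole's charge separation should add to this. It expected lone-pair repulsion in the two adjacent nitrogen-nitrogen single bonds and the lost conjugation of the acetyl group to give back part of that gain.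

The first question is how high the saddle point stands. Energies are given in electronic energy at ωB97M-V/def2-TZVP//B3LYP-D3(BJ)/def2-SVP in the gas phase, unless something else is named, and a barrier is counted from the separated molecules. This step's numbers are for its endo transition state. Endo and exo go by the alkene's methyl group here, and not by its ether group. The saddle point presents a barrier in electronic energy above the separated molecules at ωB97M-V/def2-TZVP//B3LYP-D3(BJ)/def2-SVP in the gas phase that comes to 16.9 kcal/mol. The blind forecast of 13.0 kcal/mol for the barrier in electronic energy above the separated molecules at ωB97M-V/def2-TZVP//B3LYP-D3(BJ)/def2-SVP in the gas phase was 3.9 kcal/mol too low.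

That figure is one quote among several for the same saddle point, and each kind of energy supplies its own. Next on the ladder stands a barrier in electronic energy with zero-point energy above the separated molecules at ωB97M-V/def2-TZVP//B3LYP-D3(BJ)/def2-SVP in the gas phase that comes to 18.6 kcal/mol. Beside it comes a barrier in enthalpy above the separated molecules at ωB97M-V/def2-TZVP//B3LYP-D3(BJ)/def2-SVP in the gas phase that comes to 17.7 kcal/mol. The following rung brings a barrier in free energy (harmonic, 1 atm) above the separated molecules at ωB97M-V/def2-TZVP//B3LYP-D3(BJ)/def2-SVP in the gas phase that comes to 33.5 kcal/mol. A different treatment of the soft vibrations gives a barrier in free energy (low modes after Grimme, 1 atm) above the separated molecules at ωB97M-V/def2-TZVP//B3LYP-D3(BJ)/def2-SVP in the gas phase that comes to 33.6 kcal/mol. A free energy for dissolved molecules refers to a standard state of unit molar concentration for each species, in place of a standard pressure. The change of standard state gives a barrier in free energy (low modes after Grimme, 1 M) above the separated molecules at ωB97M-V/def2-TZVP//B3LYP-D3(BJ)/def2-SVP in the gas phase that comes to 31.7 kcal/mol.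

So far every count has begun at the separated molecules. The other starting point is the pair of partners already gathered at the reactant end of the path. Counted from there, the calculation shows a barrier in electronic energy above the complex of the two partners at ωB97M-V/def2-TZVP//B3LYP-D3(BJ)/def2-SVP in the gas phase that comes to 22.6 kcal/mol. The same zero yields a barrier in free energy (low modes after Grimme, 1 atm) above the complex of the two partners at ωB97M-V/def2-TZVP//B3LYP-D3(BJ)/def2-SVP in the gas phase that comes to 25.9 kcal/mol.

Where the step leads remains to be said. The path ends with a -34.2 kcal/mol reaction energy in electronic energy between the minima at the two ends of the path at ωB97M-V/def2-TZVP//B3LYP-D3(BJ)/def2-SVP in the gas phase. The step likewise carries a -30.9 kcal/mol reaction energy in electronic energy between the minima at the two ends of the path at B3LYP-D3(BJ)/def2-SVP in the gas phase. The step also has a -47.8 kcal/mol reaction energy in electronic energy between the separate, relaxed molecules of the two sides at ωB97M-V/def2-TZVP//B3LYP-D3(BJ)/def2-SVP in the gas phase. The blind forecast of -31.0 kcal/mol for the reaction energy in electronic energy between the separate, relaxed molecules of the two sides at ωB97M-V/def2-TZVP//B3LYP-D3(BJ)/def2-SVP in the gas phase was 16.8 kcal/mol too high.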